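We have two bonds to deal with in `c1(C[N:3](CC#N)Cc2cc3c(cccc3)nc2)ccccc1.[CH3:4][Br:6]>>N#CC[N@+:3](Cc1ccccc1)(Cc1cnc2ccccc2c1)[CH3:4].[Br-:6]`: N3-C4 forms and C4-Br6 breaks. On the left N3 carries three carbon groups, a cyanomethyl arm, a benzyl group and a methylene joined to a quinoline ring, and C4 is the methyl carbon bound to Br6. On the right N3 carries four carbon groups and a formal positive charge, and Br6 stands alone as bromide.

The change drawn is an SN2 attack on an alkyl halide by a tertiary amine.

Let us write our questions on the board. How high is the barrier of this step? What becomes of that number when we change the kind of energy? And from which zero do we count it?

To fix our terms, the measure is gas-phase electronic energy, from the isolated molecules, where nothing else is named. The neural network potential OrbMol v2 supplied both energies and geometries.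

We begin on the board with the saddle point of this step, which carries a barrier of 28.1 kcal/mol, in electronic energy, above the separate molecules. The path was traced from a single initial conformer.

Next we turn to the free energy, and here the low modes need a word. The treatment of low modes after Grimme gives each vibration an entropy between that of a harmonic oscillator and that of a free rotor, closer to the rotor the softer the vibration, while zero-point energy and enthalpy stay harmonic. With that treatment in place, the same saddle point carries a barrier of 42.3 kcal/mol, in free energy (298 K, 1 atm, low modes treated after Grimme), above the isolated molecules. The barrier measured from the separate molecules climbs by 14.2 kcal/mol as free energy takes the place of electronic energy.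

Now the zero. The substrate and the bromomethane can stand apart, or they can be held together as two partners. What do we get when we take the second of these? Returning to electronic energy, the saddle point carries a barrier of 34.8 kcal/mol, in electronic energy, above the complex of both partners. Counting from the partners' complex instead of the separated molecules puts 6.7 kcal/mol on the electronic barrier. Turning to free energy once more, the saddle point carries a barrier of 37.2 kcal/mol, in free energy, above the partners' complex. The potential was trained to match ωB97M-V with def2-TZVPD.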